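We begin with what the forecaster has on the board: the structures, the bonds that change, and no computed number of any kind. Let us write the reaction out as drawn: `c12cc(cc(c2OC[N:3](Cc2occc2)C1)OC)CC=C.C[CH2:4][Br:9]>>C=CCc1cc2c(c(OC)c1)OC[N@@+:3](Cc1ccco1)([CH2:4]C)C2.[Br-:9]`. The change drawn is a halide displacement at carbon by a tertiary amine. N3 forms a new bond to C4, C4-Br9 breaks, and on the right we have a positively charged nitrogen beside a bromide ion.

What can one make of this from the structures alone? The forecaster reasoned that two neutral partners must here become a charge-separated pair. It expected that separation to cost energy. The neighbouring ring oxygen should draw electron density from N3 and make it somewhat less nucleophilic. The forecaster expected the groups around N3 and the methyl group on C4 to raise the barrier further. Against this, it reasoned that the furan and arene surfaces of the large substrate should help the departing bromide. It assumed that going over to free energy would add only a small amount, since the partners would be associated on the reactant side. The forecaster concluded with one figure for the free energy barrier. For the geometry, the forecaster expected C4-Br9 to be stretched considerably. It expected N3-C4 to be fairly advanced and lengthened by the groups around N3.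

Now we put the calculation on the board. The source of both energies and geometries is the neural network potential OrbMol v2. Barriers start from the partners' complex, in gas-phase free energy (298 K, 1 atm, low modes after Grimme), unless noted.

For this step the computation yields a 33.3 kcal/mol barrier. The blind guess of 26.0 kcal/mol for the barrier was 7.3 kcal/mol too low. The path started from one initial conformer.

Let us look at the transition state itself. The transition state has N3-C4-Br9 at 161° in the transition state. The charges and the Wiberg bond orders stem from GFN2-xTB. The two changing bonds carry a bond order of 0.36 for N3-C4 at the saddle point and a bond order of 0.52 for C4-Br9.

Now the lengths, and N3-C4 comes up on the board. In the product we read an N3-C4 distance of 1.52 Å at the end of the path, and the saddle point shows N3-C4 at 1.96 Å at the saddle point. The forecast of 2.08 Å for N3-C4 ended up 0.12 Å too long.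

For the bond to bromine, the reactant shows a C4-Br9 separation of 1.95 Å at the reactant end, and the saddle point shows C4-Br9 at 2.55 Å in the transition structure. The forecast of 2.50 Å for C4-Br9 ended up 0.05 Å too short. The potential approximates ωB97M-V/def2-TZVPD.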